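`C[C:3](C)=[O+:9][O-:8].Clc1ccccc1C[OH:4]>>C[C:3](C)([O:9][OH:8])[O:4]Cc1ccccc1Cl`

`C[C:3](C)=[O+:9][O-:8].C1COC(C[OH:4])O1>>C[C:3](C)([O:9][OH:8])[O:4]CC1OCCO1`

The pair shown is made of two reactions of a single class: each time, from left to right as drawn, an addition of the O-H bond of a single water or alcohol molecule across a carbonyl oxide, computed in the gas phase.

Both reactions share one left-hand partner, the carbonyl oxide `C[C:3](C)=[O+:9][O-:8]`, in which C3 carries two methyl groups and a double bond to O9, O9 a positive formal charge and the terminal O8 a negative one. Beside it, the left-hand side of the 2-chlorophenyl member holds the alcohol `[OH:4]Cc1ccccc1Cl`, and that of the 1,3-dioxolan-2-yl member the alcohol `[OH:4]CC1OCCO1`. Each right-hand side is one neutral molecule: `C[C:3](C)([O:9][OH:8])[O:4]Cc1ccccc1Cl` for the 2-chlorophenyl member, `C[C:3](C)([O:9][OH:8])[O:4]CC1OCCO1` for the 1,3-dioxolan-2-yl member. In both, the right-hand side has two bonds absent from the left-hand side: C3-O4, which joins the alcohol oxygen to C3, and O8-H4, which completes a hydroperoxy group on C3. O4-H4 is gone, and C3-O9 drops to a single bond. The formal charges on O9 and O8 are gone as well. The changed group sits on the methylene carbon bonded to O4. In the 2-chlorophenyl member it is a benzene ring with chlorine on the ring carbon adjacent to the point of attachment; in the 1,3-dioxolan-2-yl member it is a five-membered ring whose two ring oxygen atoms flank the point of attachment. On both sides of each reaction, this methylene carbon separates the group from O4, and the group holds no atom whose bonds change.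

A reaction energy is, for both members, the difference between the separate, relaxed molecules of the two sides, left-hand side subtracted from right-hand side; structures are not part of the comparison: reactants and products are those optimised at B3LYP-D3(BJ)/def2-SVP for both levels; a difference of 1.0 kcal/mol or less is too close to call; above that, the lower reaction energy is the more negative or less positive one; gas phase and electronic energy are common to the four reaction energies. The reaction energies at B3LYP-D3(BJ)/def2-SVP are -44.6 kcal/mol (the 2-chlorophenyl member) and -47.7 kcal/mol (the 1,3-dioxolan-2-yl member); the 1,3-dioxolan-2-yl member's reaction energy is the lower of the two, by 3.1 kcal/mol. At ωB97M-V/def2-TZVP the 2-chlorophenyl member shows a reaction energy of -43.7 kcal/mol, the 1,3-dioxolan-2-yl member one of -46.3 kcal/mol; the 1,3-dioxolan-2-yl member's reaction energy is the lower of the two, by 2.6 kcal/mol. The difference, the 1,3-dioxolan-2-yl member's reaction energy less the 2-chlorophenyl member's, is itself a reaction energy: that of a formal exchange, the 1,3-dioxolan-2-yl member's reaction run forwards and the 2-chlorophenyl member's run backwards. Between B3LYP-D3(BJ)/def2-SVP and ωB97M-V/def2-TZVP the shifts in reaction energy are +0.9 kcal/mol for the 2-chlorophenyl member, +1.4 kcal/mol for the 1,3-dioxolan-2-yl member: the difference goes from -3.1 kcal/mol to -2.6 kcal/mol, a change of 0.5 kcal/mol. The count for this class covers 156 pairs built from 119 reactions: a pair's difference changes by a median of 1.1 kcal/mol, against 1.4 kcal/mol for a reaction energy alone, both as sizes; in eight pairs out of ten the change is 1.8 kcal/mol or less; a lower member can be named at B3LYP-D3(BJ)/def2-SVP in 99 pairs: at ωB97M-V/def2-TZVP the same member is lower in 85, the other in 1, and the call is too close in 13; this pair was itself counted for the class. On a further pair from this class, the difference at B3LYP-D3(BJ)/def2-SVP serves as the estimate at ωB97M-V/def2-TZVP, to within 1.8 kcal/mol eight times out of ten; of the 99 ranked pairs the ranking survives in 85; for a single reaction energy the median shift is 1.4 kcal/mol: above a difference's 1.1 kcal/mol, yet under twice that; agreement between the two settings is counted; the accuracy of either level is a separate matter. This pair: a change of 0.5 kcal/mol in the difference, within the 1.8 kcal/mol that covers eight pairs in ten; at B3LYP-D3(BJ)/def2-SVP as at ωB97M-V/def2-TZVP, the lower reaction energy belongs to the 1,3-dioxolan-2-yl member.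

How often such an estimate holds was counted on some computed cases of the class; for further cases it may hold less often.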